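Begin with what the drawing shows for certain. The alkene `C/[CH:6]=[CH:9]\OC(F)(F)F` carries a methyl group on C6 and a trifluoromethoxy group on C9, and it is common to both members. The peracid `[O:2]=[C:10]([O:3][OH:5])c1ccc(Cl)cc1` meets it in one member, the peracid `C[C:10](=[O:2])[O:3][OH:5]` in the other. Each has C10 bonded to O2 and O3, with O3 bonded to O5 and O5 to H5. The reaction as drawn for the 4-chlorophenyl member is `C/[CH:6]=[CH:9]\OC(F)(F)F.Clc1ccc([C:10](=[O:2])[O:3][OH:5])cc1>>C[C@H:6]1[C@@H:9](OC(F)(F)F)[O:5]1.Clc1ccc([C:10]([OH:2])=[O:3])cc1`. C6-O5, C9-O5 and H5-O2 form, while O5-H5 and O5-O3 break. O3-C10 rises to a double bond, C10-O2 drops to a single bond, and C6-C9 drops to a single bond.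

The group that varies sits on C10. C10 keeps all its neighbours, and those neighbours O2 and O3 are reacting atoms.

What should that group do to the barrier? The forecaster reasoned that the peroxide oxygen attacks as an electrophile, so that pulling density from the acyl fragment should lower the barrier. The forecaster argued that an aryl ring with a para chlorine would withdraw density, whereas a methyl would donate it. The forecaster expected the 4-chlorophenyl member to have the lower barrier, and it guessed a figure for the gap.

Here the level is ωB97M-V/def2-TZVP//B3LYP-D3(BJ)/def2-SVP in the gas phase, energies are told in electronic energy and a barrier is measured from the separated molecules, save where something else is named. The order of the two barriers: the blind forecast that the 4-chlorophenyl member would have the lower barrier holds: the barrier in electronic energy above the separated molecules at ωB97M-V/def2-TZVP//B3LYP-D3(BJ)/def2-SVP in the gas phase for the 4-chlorophenyl member, 22.6 kcal/mol, is lower than that for the methyl member, 24.3 kcal/mol. In the calculation, the barrier in electronic energy above the separated molecules at ωB97M-V/def2-TZVP//B3LYP-D3(BJ)/def2-SVP in the gas phase of the methyl member lies 1.7 kcal/mol above that of the 4-chlorophenyl member. The blind forecast of 2.0 kcal/mol for the gap by which the 4-chlorophenyl member would lie below the other, both barriers taken in electronic energy above the separated molecules at ωB97M-V/def2-TZVP//B3LYP-D3(BJ)/def2-SVP in the gas phase, came out 0.3 kcal/mol too large, which counts as a hit.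

Does anything at the transition states go with that gap? Bond orders are Wiberg bond orders in the IAO basis, at B3LYP-D3(BJ)/def2-SVP. Where on the path does the saddle point lie? The transition state is early in both members.

The inquiry starts at O5-O3, whose O3 sits on C10, and then moves out to the alkene. The 4-chlorophenyl member shows lengths of 2.06 Å for C6-O5 and 2.10 Å for C9-O5 and 1.60 Å for H5-O2 and 1.01 Å for O5-H5 and 1.83 Å for O5-O3 at the transition state of the 4-chlorophenyl member. The methyl member shows lengths of 2.01 Å for C6-O5 and 2.11 Å for C9-O5 and 1.58 Å for H5-O2 and 1.02 Å for O5-H5 and 1.85 Å for O5-O3 at the transition state of the methyl member. Set side by side, the two members are about the same in the C9-O5 distance, the H5-O2 distance, the O5-H5 distance, the O5-O3 distance, the mean share of their change in bond order that the several forming and breaking bonds have made and the synchronicity, all at the transition state. What of the remaining distance, C6-O5? C6-O5 at the transition state of the methyl member, 2.01 Å, is shorter than that bond at the transition state of the 4-chlorophenyl member, 2.06 Å.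

Within each member, how do the bonds stand against one another? O5-O3 is further along than C9-O5 at the transition state of the 4-chlorophenyl member, and at the transition state of the methyl member, C9-O5 is less advanced than O5-O3. For the bond to H5, at the transition state of the 4-chlorophenyl member, C6-O5 is further along than O5-H5. Likewise, at the transition state of the methyl member, C6-O5 is further along than O5-H5.

Where does each path end? The calculation gives a reaction energy for the 4-chlorophenyl member of -54.1 kcal/mol in electronic energy between the separate, relaxed molecules of the two sides at ωB97M-V/def2-TZVP//B3LYP-D3(BJ)/def2-SVP in the gas phase. Beside it stands a reaction energy for the methyl member of -53.1 kcal/mol in electronic energy between the separate, relaxed molecules of the two sides at ωB97M-V/def2-TZVP//B3LYP-D3(BJ)/def2-SVP in the gas phase.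

One check on the gap remains: the barrier in electronic energy above the separated molecules at B3LYP-D3(BJ)/def2-SVP in the gas phase for the methyl member, 13.1 kcal/mol, is higher than that for the 4-chlorophenyl member, 11.8 kcal/mol.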